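In the ketene `CC[CH:2]=[C:6]=O` an ethyl group and one hydrogen sit on C2, which is double-bonded to the ketene carbon C6. In the ketene `FC=[C:9]=[O:7]` the carbon C9 is double-bonded to O7 and to a neighbouring carbon that bears a fluorine and a hydrogen. The product side holds one molecule, `CC[C@H:2]1[C:6](=O)[O:7]/[C:9]1=C\F`. As drawn, from left to right, this step is a [2+2] cycloaddition of two ketenes to a 4-alkylidene beta-lactone (the diketene type). On the product side C2-C9 and C6-O7 are new bonds. C2-C6 drops to a single bond, and C9-O7 drops to a single bond. The product contains a four-membered ring. In that ring C2 carries the ethyl group and a hydrogen and is drawn as a stereocentre. C6 bears a carbonyl oxygen outside the ring. O7 is the ring oxygen, between C6 and C9. C9 has a double bond outside the ring to the carbon that bears the fluorine. The energies are electronic, in the gas phase; reaction energies are differences between the separate, relaxed molecules of the two sides; only the level of the energy changes: the geometries are those of B3LYP-D3(BJ)/def2-SVP. This step's reaction energy is -40.7 kcal/mol at M06-2X/def2-TZVP and -42.0 kcal/mol at ωB97M-V/def2-TZVP: the reaction energy shifts by -1.3 kcal/mol. Over 134 counted steps of this class, the same change of level shifts the reaction energy by -1.9 kcal/mol in the median, by -2.5 kcal/mol to -1.3 kcal/mol in eight of ten; not among those counted, this step lies at the upper end of that span. Given a further step of the class, the class's rule gives its reaction energy at ωB97M-V/def2-TZVP as the one at M06-2X/def2-TZVP less 1.9 kcal/mol, allowing 0.6 kcal/mol (how far the span above reaches from its median); the margin is on the shift between the two levels alone, not on how accurate either level is. Applied to this step, the rule turns -40.7 kcal/mol into -42.6 kcal/mol (less 1.9 kcal/mol); at ωB97M-V/def2-TZVP the calculation gives -42.0 kcal/mol, 0.6 kcal/mol away, inside the margin.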